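In `FC(F)(F)[C:7]1=[C:1](c2ccc(Cl)cc2)[C@H:6]2CC[C@@H:2]1[C:5]2=[O:9]>>[O+:9]#[C-:5].FC(F)(F)[C:7]1=[CH:2]CC[CH:6]=[C:1]1c1ccc(Cl)cc1`, the two bonds to be broken are C6-C5 and C2-C5, and no bond has to be made between atoms that were unjoined. Both belong to C5, the carbonyl carbon of the reactant ketone, which holds O9 by a double bond and is joined to no other atom besides C6 and C2. C6 and C2 each carry one hydrogen, and each is also bonded to a methylene group; the two methylene groups are bonded to each other. C1 and C7 share a double bond: C1 is bonded to C6 and C7 to C2, which closes a six-membered carbon ring. A para-chlorophenyl group sits on C1, next to C6, and a trifluoromethyl group sits on C7, next to C2. C5 and O9 leave as carbon monoxide, a separate diatomic molecule whose C5-O9 link is drawn as a triple bond, with a negative formal charge on C5 and a positive one on O9. In the other product, the six-membered ring stands alone as a diene: C6-C1 rises to a double bond, C7-C2 rises to a double bond, and C1-C7 drops to a single bond. Each of C6 and C2 now bears a double bond in place of its link to C5. This reaction's class has a card (a summary in numbers, counted over reactions of one class), which rests on 53 reactions of our own computing; each is, as drawn, a cheletropic loss of carbon monoxide from a cyclic ketone to a diene; without exception they start from a norborn-2-en-7-one with hydrogen or a methoxy, methoxycarbonyl, methyl, phenyl or trifluoromethyl group on a double-bond carbon of the ring; their size: 14 to 20 non-hydrogen atoms in all. From one of the card's reactions to the next the group on the other double-bond carbon changes. The setting: electronic energy, ωB97M-V/def2-TZVP//B3LYP-D3(BJ)/def2-SVP, the gas phase; a barrier is measured from the minimum at the reactant end of the path. 37.9 kcal/mol is the card's median barrier, and 36.0 kcal/mol to 39.9 kcal/mol holds eight of ten of its barriers. How far the median of the others carries as an estimate, the members show: left out in turn and given it, they are missed by 1.2 kcal/mol on the mean; for 81% of them it lies within two kcal/mol. Left out in its turn, this reaction is given 37.9 kcal/mol. The calculation on this reaction itself puts the barrier at 38.9 kcal/mol. Among the card's barriers this one lies inside the span that holds eight of ten. The estimate is 1.0 kcal/mol too low; this miss is about as large as the card's mean error, 1.2 kcal/mol. For the two breaking bonds the card keeps two counts: one of the shorter and one of the longer in each reaction; at the saddle point, for the shorter breaking bond (C2-C5 here) eight of ten of the card's reactions have 2.03 Å to 2.10 Å, the card estimates 2.07 Å, and the calculation gives 2.09 Å; for the longer breaking bond (C6-C5 here) eight of ten of the card's reactions have 2.11 Å to 2.23 Å, the card estimates 2.14 Å, and the calculation gives 2.13 Å.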